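Bonds change around one copper centre in this step: `CC[C@@]1(S(=O)(=O)c2cc[c:1]([Br:4])cc2)CCOc2c(F)ccc(F)c21.[Cu:2]<-1(<-[n]2ccccc2-c2[n]1cccc2)[N:3]1C(=O)CCC1>>[Cu:2]<-1([c:1]2ccc(S(=O)(=O)[C@]3(c4c(F)ccc(F)c4OCC3)CC)cc2)(<-[n]2ccccc2-c2cccc[n]12)([N:3]1C(CCC1)=O)[Br:4]`. As drawn, Cu2-C1 and Cu2-Br4 form, and C1-Br4 breaks. What happens here is an oxidative addition of an aryl halide to a neutral copper complex. The aryl partner carries Br4 on C1 and, para to C1, a sulfonyl group joined to a carbon of a fluorinated chroman ring, and that carbon also bears an ethyl group. In the starting complex Cu2 carries bipyridine and a deprotonated pyrrolidinone. The neural network potential OrbMol v2 produced energies and structures. At the start the two drawn molecules make up one complex, and the aryl halide is not yet bound to Cu2 at the start, and its approach is part of the climb. The complex was taken as a singlet throughout.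

The forecaster had the drawing, the kind of step, the method and a note on the starting form, and no number. The forecaster took the metal for an electron-rich copper(I) centre, its filled d orbitals raised by the bipyridine and the anionic nitrogen N3, and this favoured electron transfer into the aryl bromide. The sulfonyl group seemed to lower the antibonding orbital of C1-Br4 and to stabilise the charge building on the ring at the saddle point. It judged the bulky chiral substituent too far from C1 to add much direct cost, though it reasoned that losing part of its contact in the starting complex might raise the barrier a little. The forecaster reasoned that copper(I) still resisted oxidation to copper(III) and that stacking stabilised the starting minimum, and it expected a substantial barrier, though one below that of an unactivated aryl bromide. It judged that the crowded copper(III) product repaid the broken bond and the cost of oxidation only in part, making the step uphill. From an uphill step it expected a fairly late saddle point, still an insertion across the carbon-bromine bond, with the copper-carbon bond almost formed.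

The end form places C1, Br4, N3 and the bipyridine nitrogens on Cu2. C1-Br4 is 1.89 Å in the first minimum, 2.27 Å at the transition state and 3.18 Å in the second minimum. Cu2-C1 passes from 2.02 Å in the transition state to 1.89 Å in the second minimum. At the saddle point Cu2-Br4 is 2.36 Å, in the second minimum 2.38 Å. Cu2-N3 is 1.96 Å at the transition state and 1.89 Å in the second minimum. At the transition state the angle C1-Cu2-Br4 is 62°, in the second minimum 96°. The guess of 2.00 Å for Cu2-C1 at the saddle point proved 0.02 Å too short, and the guess for C1-Br4 at the saddle point, 2.28 Å, ended up 0.01 Å too long. OrbMol v2 aims to copy ωB97M-V/def2-TZVPD; a small network trained at that level on similar steps corrected the electronic energies. At the saddle point the angle N3-Cu2-C1 is 97°, in the second minimum 79°. Barriers count from the starting form, as gas-phase electronic energy. This step carries a 29.9 kcal/mol barrier. A single conformer and arrangement of the partners was followed, and a lower one may exist. The guess for the barrier, 25.0 kcal/mol, proved 4.9 kcal/mol too low. The end lies 18.8 kcal/mol above the start. The second minimum faces a return barrier of 11.1 kcal/mol. For the end minus the start the forecast came to 9.0 kcal/mol, 9.8 kcal/mol too low.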